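A: Take the structures as drawn: `Cc1nc2ccccn2c1/[CH:5]=[CH:4]/C(=O)NCc1ccc(C(=O)Nc2ccccc2N)cc1.o1[cH:3][cH:1][cH:6][cH:7]1>>Cc1nc2ccccn2c1[C@@H:5]1[C@@H:4](C(=O)NCc2ccc(C(=O)Nc3ccccc3N)cc2)[C@H:7]2O[C@@H:3]1[CH:1]=[CH:6]2`

B: What stands on the alkene?

A: C5 carries the fused ring with its methyl group, and C4 carries the amide carbonyl. In the furan, the oxygen is bonded to C3 and C7.

B: And on the right-hand side?

A: C5-C3 and C4-C7 are new bonds. C5-C4 becomes a single bond, as do C3-C1 and C6-C7, while C1-C6 becomes a double bond. The furan oxygen now bridges C3 and C7. Read left to right, the step is a Diels-Alder reaction.

B: What would somebody reason from the drawings?

A: The forecaster had the structures, the changing bonds, the method and what was asked, but no number. The forecaster reasoned that furan should be a poor diene because reaction would cost it the stabilisation of its ring.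

B: And the alkene?

A: The forecaster judged the alkene to be only moderately activated. It expected the amide carbonyl on C4 to withdraw electrons less strongly than an ester or ketone would. It thought the fused ring on C5 would push electron density into the alkene. The forecaster expected the two partners to bind each other well, and it thought that binding would be largely lost in the compact transition state. That loss should add to the barrier.

B: What shape was expected for the transition state?

A: The forecaster reasoned that the amide would polarise the alkene and make C5 the electrophilic end. It expected furan to bond there through C3 first, with negative charge developing on C4. It judged that the fused ring would weaken this preference. The forecaster concluded that C5-C3 should be shorter than C4-C7 by a moderate margin.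

B: Then the energies. How high is the barrier?

A: Values are gas-phase electronic energy, measured from the complex of both partners. The source of the geometries and energies is a neural network potential named OrbMol v2. The potential mimics ωB97M-V/def2-TZVPD. Geometries and energies both include a correction from a small network trained on similar steps at the potential's target DFT level. For this step the calculation gives a 32.2 kcal/mol barrier. The blind forecast of 28.0 kcal/mol for the barrier lay 4.2 kcal/mol too low. Only one starting conformer and arrangement of the partners was followed.

B: What separates the two sides in energy?

A: Beside that barrier stands a 2.8 kcal/mol reaction energy from start to end of the path.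

B: Now the bonds at the saddle point.

A: GFN2-xTB gave charges and Wiberg bond orders. The new bonds show a C5-C3 bond order of 0.40 in the transition state and a C4-C7 bond order of 0.33. The alkene has a C5-C4 bond order of 1.37. Around the furan ring the computed values are a C3-C1 bond order of 1.29, a C1-C6 bond order of 1.55 and a C6-C7 bond order of 1.32.

B: And the lengths?

A: For reference, the new bonds show a C5-C3 distance of 1.57 Å at the path's end and C4-C7 measuring 1.58 Å at the path's end. The optimised saddle point shows C5-C3 at 2.03 Å. The guess of 2.08 Å for C5-C3 proved 0.05 Å too long.

B: The other new bond?

A: Here the computation shows a C4-C7 distance of 2.20 Å at the saddle point. The guess of 2.30 Å for C4-C7 was 0.10 Å too long. The carbonyl group on the alkene lies away from the diene (exo), and the other approach is not told here.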